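What sits on and next to the reacting atoms of `CC(=O)O[C:4]1=[CH:6][CH2:1][S:3](=O)(=O)[CH2:8]1`? The drawn ring has five members. Going round it, one meets C4, C6, C1, S3 and C8, and C8 closes back onto C4. S3 carries two oxygens and is bonded to two methylene carbons, C1 and C8. C4 carries the oxygen of the ester group, and a double bond joins C4 to C6, which bears one hydrogen. The ester oxygen thus stands on the ring carbon next to C8, while C1 has C6 as its carbon neighbour.

What has to change to reach the products? They are `[CH2:1]=[CH:6][C:4](=[CH2:8])OC(C)=O` and `O=[S:3]=O`. C1-S3 breaks and C8-S3 breaks, so sulfur leaves the ring with both its oxygens. C1-C6 rises to a double bond, C4-C8 rises to a double bond, and C6-C4 drops to a single bond.

What might the structures alone lead one to think? The forecaster reasoned that both carbon-sulfur bonds would break in the same event with no intermediate between, and that the path would therefore run in one stage. It reasoned, mistakenly, that the ester oxygen would take up electron deficiency arising at C8 as C8-S3 stretched; that oxygen sits on C4, the middle carbon of the developing allyl unit, and so cannot do this by conjugation. The forecaster thought, also mistakenly, that C1-S3 would get no such help, with C6 bearing only hydrogen; it is a deficiency at C1 that the ester oxygen can reach, through the C6-C4 double bond. On those mistaken premises, stretching C8-S3 should cost less, so C8-S3 would be expected to change before C1-S3. The forecaster judged that both bonds would be only moderately stretched at the saddle point, with the ring not yet flattened, and it concluded that the transition state would be central. The height of the barrier should depend on the strength of the two carbon-sulfur bonds and on the cost of twisting the methylene ends, and the forecaster expected the ester oxygen to lower it.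

On what terms are the numbers to be read? The level is B3LYP-D3(BJ)/def2-SVP in the gas phase and the energies are given in electronic energy, unless something else is named; a barrier is counted from the minimum at the reactant end of the path. For the bonds, the bond orders are of Wiberg's kind, in the IAO basis and the charges are IAO charges.

Where do the two bonds to sulfur stand on the way up? At 26% of the stretch of the path in which the bonds change the electronic energy at B3LYP-D3(BJ)/def2-SVP in the gas phase is 14.0 kcal/mol above the minimum at the reactant end of the path, with C1-S3 at 2.15 Å (bond order 0.53), C8-S3 at 1.99 Å (0.62).

Where along the path does the saddle point lie? The transition state comes at 49% of the stretch of the path in which the bonds change. The blind forecast that the transition state would be central holds: judged by how far the bond changes have come, the transition state is central.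

How high is that saddle point? The calculation puts the climb at a barrier of 19.6 kcal/mol in electronic energy above the minimum at the reactant end of the path at B3LYP-D3(BJ)/def2-SVP in the gas phase. Right beside it stands a barrier of 33.7 kcal/mol in electronic energy above the minimum at the reactant end of the path at ωB97M-V/def2-TZVP//B3LYP-D3(BJ)/def2-SVP in the gas phase. On the height of the climb, the blind forecast of 34.0 kcal/mol for the barrier in electronic energy above the minimum at the reactant end of the path at B3LYP-D3(BJ)/def2-SVP in the gas phase came out 14.4 kcal/mol too high.

What remains of the two bonds to sulfur on the product side of the saddle point? At 76% of the stretch of the path in which the bonds change the electronic energy at B3LYP-D3(BJ)/def2-SVP in the gas phase is 14.1 kcal/mol above the minimum at the reactant end of the path, with C1-S3 at 2.71 Å (bond order 0.10), C8-S3 at 2.49 Å (0.18).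

Do the two bonds to sulfur change together or one after the other? C1-S3 reaches half of its change at 42% of the stretch of the path in which the bonds change, and C8-S3 reaches half of its change at 51% of that stretch. The blind forecast that C8-S3 would change before C1-S3 along the path has the numbers leaning against it: they put C1-S3 ahead, though not by enough on every measure for a firm call.

How many stages does the whole path have? As to its shape, the forecast that the path would run in one stage holds: the path runs in one stage.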